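`[O:8]=[CH2:1].C=[N:3][CH3:4]`

Two bonds have to be made here, C1-N3 and C4-O8, and one has to be given up, C4-N3. The starting materials are `C=O` and `C=NC`, and the labelled picture of the whole change is `[O:8]=[CH2:1].C=[N:3][CH3:4]>>C=[N:3][CH2:1][O:8][CH3:4]`. Reading it atom by atom: the carbonyl carbon C1 becomes attached to the imine nitrogen N3, the methyl carbon C4 leaves that nitrogen, and the same methyl carbon ends up on the carbonyl oxygen O8. The bond C1-O8 drops to a single bond in the product `C=NCOC`. In effect the carbonyl unit is slotted in between the nitrogen and its methyl group. The other carbon-nitrogen bond of the imine is drawn double on both sides of the arrow and takes no part.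

At the saddle point the reacting atoms C1, N3, C4 and O8 form a ring of four atoms. A methyl group has to be handed across that ring from nitrogen to oxygen while the new bond to nitrogen is being set up in the same step.

What does a chemist want to know about such a step? How high is the barrier? And how much does that figure depend on the level at which the energy is evaluated? A word on conventions comes before any figure: energies are given in electronic energy at B3LYP-D3(BJ)/def2-SVP in the gas phase, unless something else is named, and a barrier is counted from the separated molecules. That is also the level at which the geometries were optimised; each further level is a single-point energy on those structures.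

For the insertion, with the saddle point and the minima on both sides kept as optimised at B3LYP-D3(BJ)/def2-SVP, the barrier in electronic energy above the separated molecules in the gas phase comes to 59.2 kcal/mol at B3LYP-D3(BJ)/def2-SVP, 62.6 kcal/mol at B3LYP/def2-SVP, 64.1 kcal/mol at M06-2X/def2-TZVP and 62.9 kcal/mol at ωB97M-V/def2-TZVP.

The shifts against the geometry's own level can then be taken one by one. Going to the level with the same basis set, in electronic energy in the gas phase, the change from B3LYP-D3(BJ)/def2-SVP to B3LYP/def2-SVP//B3LYP-D3(BJ)/def2-SVP raises the barrier, counted from the separated molecules, by 3.4 kcal/mol. Next comes a level that differs in basis set too: in electronic energy in the gas phase, the change from B3LYP-D3(BJ)/def2-SVP to M06-2X/def2-TZVP//B3LYP-D3(BJ)/def2-SVP raises the barrier, counted from the separated molecules, by 4.9 kcal/mol. For the remaining level, in electronic energy in the gas phase, the change from B3LYP-D3(BJ)/def2-SVP to ωB97M-V/def2-TZVP//B3LYP-D3(BJ)/def2-SVP raises the barrier, counted from the separated molecules, by 3.7 kcal/mol.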